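Read from `COC(=O)[N-:7]/[N+:9](C)=[N:1]/C.N#CC[CH:5]=[CH2:8]>>COC(=O)[N:7]1[N:9](C)[N:1](C)[CH2:8][C@H:5]1CC#N`, the bonds that have to be made are N1-C8 and N7-C5. As drawn, from left to right, this step is a 1,3-dipolar cycloaddition of an azimine to an alkene. The azimine `C/[N:1]=[N+:9](\C)[N-:7]C(=O)OC` is an open chain of three nitrogens, N7, N9 and N1. N7 carries a formal negative charge and the methoxycarbonyl group, N9 carries a formal positive charge and a methyl group, and N1, joined to N9 by a double bond, carries the second methyl group. The alkene `[CH2:8]=[CH:5]CC#N` has its double bond between C5 and C8: C8 is a methylene end with two hydrogens, and C5 has one hydrogen and the cyanomethyl group. No bond is lost outright on the product side; N1-N9 drops to a single bond, and C8-C5 drops to a single bond. The product `COC(=O)[N:7]1[C@H:5](CC#N)[CH2:8][N:1](C)[N:9]1C` is a neutral, saturated five-membered ring of three nitrogens and two carbons, with the formal charges of N7 and N9 gone. In this ring C8 is a methylene group bonded to N1, and C5 is drawn with a defined configuration. The comparison is of electronic energies in the gas phase; only the level of the energy changes: the geometries are those of B3LYP-D3(BJ)/def2-SVP; by reaction energy is meant the difference between the separate, relaxed molecules of the two sides. For this step the calculation gives a reaction energy of -38.5 kcal/mol at B3LYP/def2-SVP and of -47.9 kcal/mol at B3LYP-D3(BJ)/def2-SVP; the shift is -9.4 kcal/mol. In this class, with 232 steps counted, the shift has its median at -9.4 kcal/mol; -10.9 kcal/mol to -7.8 kcal/mol holds eight of ten; among those counted, this step lies inside that span. As to a further step of the class, take 9.4 kcal/mol off the value at B3LYP/def2-SVP, and the result estimates its reaction energy at B3LYP-D3(BJ)/def2-SVP; the margin is 1.6 kcal/mol, that span's farthest reach from its median; the margin tells how well the one level can stand in for the other in this class, not how accurate either is. Worked on this step, -38.5 kcal/mol less 9.4 kcal/mol makes -47.9 kcal/mol: the value at B3LYP-D3(BJ)/def2-SVP, to the tenth.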